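The structures under discussion are these: `Oc1c(c(Br)c(COC[c:5]2c(c([c:8]([cH:1][c:2]2Br)[O:3][C:10]([CH:11]=[CH2:6])(C)C)O)Br)c(c1O)Br)Br>>[CH2:6]([CH:11]=[C:10](C)C)[C@H:1]1[C:2](Br)=[C:5](COCc2c(Br)c(O)c(c(c2Br)Br)O)C(Br)=C([C:8]1=[O:3])O`. The forecaster's first thought on seeing them was that the ring would give up its benzene character in the product, and that the step should pay for this loss in its barrier.

As drawn, the step is a Claisen rearrangement of an allyl aryl ether. As drawn, O3 joins ring carbon C8 to the tertiary carbon C10, which bears two methyl groups and the vinyl group C11-C6. Ring carbon C1 is joined to C8 and carries a hydrogen, and C2 carries a bromine. In the product C6-C1 has formed and C10-O3 has broken. There O3 is doubly bonded to C8, C10 is doubly bonded to C11, and C6-C11 has dropped to a single bond.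

The forecaster reasoned that the two methyl groups would make the tertiary ether bond a weakened one. It reasoned that C10 could carry developing positive and radical character, helped by the methyl groups and by allyl delocalisation through C11. The forecaster thought that the bromines would make the phenoxy fragment more able to hold charge. These effects were expected to ease the barrier. The forecaster reasoned that a methyl group at C10 and the bromine on C2 would stop the barrier falling further.

The forecaster pictured a dissociative transition state with allyl-phenoxy character. Bond making should be early and bond breaking advanced. The breaking bond C10-O3 was therefore expected to be strongly stretched. The forming bond C6-C1 should be long, because the terminal vinyl carbon would approach a ring carbon reluctant to give up its benzene character.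

The origin of the energies and geometries is a neural network potential named OrbMol v2. Gas-phase electronic energy is meant, counted from the minimum on the reactant side. The energy balance of the step is a 1.8 kcal/mol reaction energy, from the first minimum to the last. The computation returns a 28.4 kcal/mol barrier. The blind guess of 29.0 kcal/mol for the barrier came out 0.6 kcal/mol too high. The barrier comes from one starting conformer.

GFN2-xTB provided the bond orders, of Wiberg's kind. The bonds drawn as forming and breaking appear at the transition state as C6-C1 with a bond order of 0.29 at the saddle and C10-O3 with a bond order of 0.24. The two bonds at C8 that belong to the reacting array show O3-C8 with a bond order of 1.42 and C8-C1 with a bond order of 1.22. Among the three carbons of the allyl unit, the transition state has C11-C10 with a bond order of 1.39 and C6-C11 with a bond order of 1.52. Within the ring, the same structure has C1-C2 with a bond order of 1.26 and C2-C5 with a bond order of 1.50.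

Distances complete the comparison. The optimised reactant has a C10-O3 separation of 1.46 Å in the path's first minimum, and the saddle point shows C10-O3 measuring 2.17 Å in the transition structure. The forecast of 2.40 Å for C10-O3 turned out 0.23 Å too long. For C6-C1, the product has C6-C1 at 1.57 Å at the end of the path, and the saddle point shows C6-C1 measuring 2.22 Å at the transition state. The forecast of 2.55 Å for C6-C1 lay 0.33 Å too long. The potential mimics ωB97M-V in def2-TZVPD. A correction fitted to DFT on steps of this kind lowered the energy of the saddle point by three tenths of a kcal/mol.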